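`CC[C:7]1=[CH:6][CH2:3][C:9](=O)[O:4][C@@H:2]1C`

A: An ethyl group sits on C7 and a methyl group on C2. C2 also carries the ring oxygen O4, and O4 is bonded to the carbonyl carbon C9, which has the methylene carbon C3 on its other side: `CC[C:7]1=[CH:6][CH2:3][C:9](=O)[O:4][C@@H:2]1C>>CC/[C:7]([CH:6]=[CH2:3])=[CH:2]\C.O=[C:9]=[O:4]`. The step drawn here, read from left to right, is a retro-hetero-Diels-Alder loss of carbon dioxide from a 3,6-dihydro-2-pyranone to a diene.

B: Which bonds have to change?

A: C3-C9 and C2-O4 break. C3-C6, C7-C2 and O4-C9 each rise to a double bond, and C6-C7 drops to a single bond.

B: How high should the barrier be, judging from the structures alone?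

A: The forecaster expected the ethyl and methyl groups to help a little, since both end up on the new diene. It reasoned that breaking two single bonds in one cyclic transition state would still be demanding, and that such ring esters should need strong heating.

B: And the energy of the whole step?

A: The forecaster expected the step to run downhill in electronic energy. It reasoned that the strong bonding in carbon dioxide and the conjugation of the diene should outweigh the two bonds lost.

B: Then let us have the calculation.

A: Unless something else is named, an energy here is an electronic energy at ωB97M-V/def2-TZVP on geometries from B3LYP-D3(BJ)/def2-SVP in the gas phase, and a barrier is counted from the reactant at its lowest located minimum. The calculation finds a barrier in electronic energy above the reactant at its lowest located minimum at ωB97M-V/def2-TZVP//B3LYP-D3(BJ)/def2-SVP in the gas phase that comes to 42.9 kcal/mol. The blind forecast of 42.0 kcal/mol for the barrier in electronic energy above the reactant at its lowest located minimum at ωB97M-V/def2-TZVP//B3LYP-D3(BJ)/def2-SVP in the gas phase came out 0.9 kcal/mol too low, which counts as a hit.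

B: What becomes of that climb once vibrations count?

A: The first step along the way is a barrier in electronic energy with zero-point energy above the reactant at its lowest located minimum at ωB97M-V/def2-TZVP//B3LYP-D3(BJ)/def2-SVP in the gas phase that comes to 40.3 kcal/mol. The enthalpy of activation is the enthalpy of the transition state minus that of the reactant. For this step we have a barrier in enthalpy above the reactant at its lowest located minimum at ωB97M-V/def2-TZVP//B3LYP-D3(BJ)/def2-SVP in the gas phase that comes to 40.6 kcal/mol. Next comes a barrier in free energy (harmonic, 1 atm) above the reactant at its lowest located minimum at ωB97M-V/def2-TZVP//B3LYP-D3(BJ)/def2-SVP in the gas phase that comes to 40.0 kcal/mol.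

B: And the low modes, and the standard state?

A: The low modes bring a barrier in free energy (low modes after Grimme, 1 atm) above the reactant at its lowest located minimum at ωB97M-V/def2-TZVP//B3LYP-D3(BJ)/def2-SVP in the gas phase that comes to 40.0 kcal/mol. With the standard state changed as well, there stands a barrier in free energy (low modes after Grimme, 1 M) above the reactant at its lowest located minimum at ωB97M-V/def2-TZVP//B3LYP-D3(BJ)/def2-SVP in the gas phase that comes to 40.0 kcal/mol.

B: What do other levels make of the same structures?

A: Keeping the structures of the saddle point and of the minima on both sides as B3LYP-D3(BJ)/def2-SVP gave them, the barrier in electronic energy above the reactant at its lowest located minimum in the gas phase is 36.9 kcal/mol at B3LYP-D3(BJ)/def2-SVP, 36.1 kcal/mol at B3LYP-D3(BJ)/6-31G(d), 43.1 kcal/mol at M06-2X/6-311+G(d,p) and 42.9 kcal/mol at ωB97M-V/def2-TZVP. In electronic energy in the gas phase, the change from B3LYP-D3(BJ)/def2-SVP to M06-2X/6-311+G(d,p)//B3LYP-D3(BJ)/def2-SVP raises the barrier, counted from the reactant at its lowest located minimum, by 6.2 kcal/mol. In electronic energy in the gas phase, the change from B3LYP-D3(BJ)/def2-SVP to B3LYP-D3(BJ)/6-31G(d)//B3LYP-D3(BJ)/def2-SVP moves the barrier, counted from the reactant at its lowest located minimum, by 0.8 kcal/mol, which counts as about the same.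

B: And a continuum around the molecule?

A: Going from the gas phase to a conductor-like polarizable continuum model of acetonitrile at B3LYP-D3(BJ)/def2-SVP, in electronic energy, lowers the barrier, counted from the reactant at its lowest located minimum, by 2.9 kcal/mol, and going from the gas phase to the SMD (solvation model based on density) continuum model of acetonitrile at B3LYP-D3(BJ)/def2-SVP, in electronic energy, lowers the barrier, counted from the reactant at its lowest located minimum, by 2.2 kcal/mol. Going from the gas phase to a conductor-like polarizable continuum model of toluene at B3LYP-D3(BJ)/def2-SVP, in electronic energy, lowers the barrier, counted from the reactant at its lowest located minimum, by 1.5 kcal/mol, and going from the gas phase to the SMD (solvation model based on density) continuum model of toluene at B3LYP-D3(BJ)/def2-SVP, in electronic energy, moves the barrier, counted from the reactant at its lowest located minimum, by 0.8 kcal/mol, which counts as about the same.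

B: Where does the step lead?

A: The path ends at a reaction energy of 2.7 kcal/mol in electronic energy between the minima at the two ends of the path at ωB97M-V/def2-TZVP//B3LYP-D3(BJ)/def2-SVP in the gas phase. Beside it stands a reaction energy of 1.4 kcal/mol in electronic energy between the minima at the two ends of the path at B3LYP-D3(BJ)/def2-SVP in the gas phase. The last count of the step is a reaction energy of 5.0 kcal/mol in electronic energy between the separate, relaxed molecules of the two sides at ωB97M-V/def2-TZVP//B3LYP-D3(BJ)/def2-SVP in the gas phase. The blind forecast of -12.0 kcal/mol for the reaction energy in electronic energy between the separate, relaxed molecules of the two sides at ωB97M-V/def2-TZVP//B3LYP-D3(BJ)/def2-SVP in the gas phase came out 17.0 kcal/mol too low.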